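`COC(=O)c1ccc([C-:8]([CH:9]=[CH2:3])[N+:6]#[C:5]C)cc1>>COC(=O)c1ccc([C:8]2=[CH:9][CH2:3][C:5](C)=[N:6]2)cc1`

`CO[C-:8]([CH:9]=[CH2:3])[N+:6]#[C:5]C>>CO[C:8]1=[CH:9][CH2:3][C:5](C)=[N:6]1`

The two reactions drawn here belong to one class: read from left to right, each is a 1,5-electrocyclisation of a C-vinyl nitrile ylide.

Both reactions share one skeleton, a five-atom chain running C3, C9, C8, N6, C5. C3 is a terminal methylene, double-bonded to C9. C9 is bonded to C8, which carries the formal negative charge. C8 is bonded to N6, which carries the formal positive charge, and N6 is triple-bonded to C5. C5 bears a methyl group. So each reactant is an open-chain, overall neutral molecule with two formal charges on neighbouring atoms.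

Note for later: the two ends of the chain join. C5-C3 forms, the one new bond in both reactions, and no bond breaks. C9-C3 drops to a single bond. C8-C9 rises to a double bond. C5-N6 is drawn triple in the reactants and double in the products.

The changed group stands on C8, the middle atom of the chain. C8 is no end of the new bond: C9 and N6 lie between it and C3 and C5. In the 4-(methoxycarbonyl)phenyl member, C8 bears a benzene ring through a ring carbon, with the methyl ester at the para position of that ring. In the methoxy member, C8 bears a methoxy group through its oxygen.

Each product is a five-membered ring of C3, C9, C8, N6 and C5, with four carbons and one nitrogen. C3 is the ring methylene, and C8 keeps its group.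

Every barrier below is an electronic energy in the gas phase; which barrier is the lower is said only for gaps over 1.0 kcal/mol; both levels are asked on one set of geometries, optimised at B3LYP-D3(BJ)/def2-SVP; for either member a barrier is the height above the reactant at its lowest located minimum. The 4-(methoxycarbonyl)phenyl member comes to a barrier of 11.6 kcal/mol at B3LYP-D3(BJ)/def2-SVP, the methoxy member to one of 10.1 kcal/mol; between the two lies a gap of 1.5 kcal/mol, the methoxy member being the lower. At B3LYP-D3(BJ)/def2-TZVP the calculation gives 11.0 kcal/mol for the 4-(methoxycarbonyl)phenyl member and 9.6 kcal/mol for the methoxy member: the two lie 1.4 kcal/mol apart, and the methoxy member has the lower barrier. From B3LYP-D3(BJ)/def2-SVP to B3LYP-D3(BJ)/def2-TZVP the 4-(methoxycarbonyl)phenyl member's barrier moves by -0.6 kcal/mol and the methoxy member's by -0.5 kcal/mol: the gap (the methoxy member's barrier less the 4-(methoxycarbonyl)phenyl member's) goes from -1.5 kcal/mol to -1.4 kcal/mol and so moves by 0.1 kcal/mol. Over 112 counted pairs, made of 98 reactions of this class, by size, the median move is 0.5 kcal/mol for a barrier and 0.2 kcal/mol for a gap, and eight gaps of ten move by 0.5 kcal/mol or less; of the 57 pairs whose gap is called at B3LYP-D3(BJ)/def2-SVP, the order is kept at B3LYP-D3(BJ)/def2-TZVP by 51, turned round by none and too close to call for 6; this pair is among those counted. As for a further pair of this class, the gap at B3LYP-D3(BJ)/def2-SVP carries over to B3LYP-D3(BJ)/def2-TZVP as it is, within 0.5 kcal/mol in eight cases of ten; the barriers themselves move at least twice as far: 0.5 kcal/mol in the median against 0.2 kcal/mol; these numbers leave aside how near either level comes to the truth. This pair's own move of the gap, 0.1 kcal/mol, lies within the 0.5 kcal/mol of eight in ten; and the order stands: the lower barrier is the methoxy member's at B3LYP-D3(BJ)/def2-SVP and at B3LYP-D3(BJ)/def2-TZVP.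

How often such an estimate holds was counted on some computed cases of the class; for further cases it may hold less often.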